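Two bonds define the step `N#C[C-:7](C#N)[S+:2]=[C:5]1CCC[CH2:9]1>>N#C[CH:7](C#N)[S:2][C:5]1=[CH:9]CCC1`: H9-C9 breaks and H9-C7 forms. As drawn, from left to right, this step is a 1,4-shift of a hydrogen in a thiocarbonyl ylide, from an alkyl group on one ylide carbon to the other ylide carbon, giving a vinyl sulfide. The drawn molecule holds a five-membered carbon ring. C7 lies outside that ring, carries two cyano groups and a formal negative charge, and is bound to S2. S2 carries a formal positive charge and a double bond to the ring atom C5. C9, the ring methylene next to C5, holds H9. In the product, C9-C5 rises to a double bond and C5-S2 drops to a single bond, while C7 is neutral and bears the former H9. H9 therefore has to pass from one end of the chain C9-C5-S2-C7 to the other.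

Where does the hydrogen stand between its two carbons at the saddle point? Do its two bonds change in one movement, or does one of them change alone for a stretch of the path? What happens meanwhile in the chain that links the two carbons? The calculation fixes the two ends with an H9-C9 distance of 1.10 Å at the reactant end of the path and an H9-C7 distance of 1.10 Å at the product end of the path. Between them lies a saddle point with 1.55 Å for H9-C7 and 1.38 Å for H9-C9 at the transition state. The saddle point is central, and the path runs in one stage. Along the path H9-C9 and H9-C7 change together. Bond orders are Wiberg bond orders in the IAO basis and charges are IAO charges, at B3LYP-D3(BJ)/def2-SVP. On this measure the saddle point has an H9-C9 bond order of 0.48 at the transition state and an H9-C7 bond order of 0.37. H9-C9 has covered 48% of the way to its product bond order, and H9-C7 has covered 41% of the way to its product bond order. The two bonds show a synchronicity of 0.92 at the transition state, and the two forming and breaking bonds have made 45% of their change in bond order on average at the transition state. Along the chain, the same structure carries a C9-C5 bond order of 1.40 and a C5-S2 bond order of 1.28.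

Does the moving hydrogen change its charge on the way, and what happens to the charge on C7, the carbon that receives it? The calculation has H9 with a charge of 0.16 e at the reactant end of the path and H9 with a charge of 0.18 e at the transition state. For the receiving carbon it has C7 with a charge of -0.37 e at the reactant end of the path and C7 with a charge of -0.31 e at the transition state.

How high is the climb to this structure, and where does the step end? What follows is free energy (low modes after Grimme, 1 atm) at ωB97M-V/def2-TZVP on geometries from B3LYP-D3(BJ)/def2-SVP in the gas phase, with each barrier counted from the minimum at the reactant end of the path, wherever nothing else is named. The climb comes out as a barrier that comes to 20.7 kcal/mol above the minimum at the reactant end of the path, in free energy (low modes after Grimme, 1 atm) at ωB97M-V/def2-TZVP//B3LYP-D3(BJ)/def2-SVP in the gas phase. The step closes with a reaction energy that comes to -17.8 kcal/mol between the minima at the two ends of the path, in free energy (low modes after Grimme, 1 atm) at ωB97M-V/def2-TZVP//B3LYP-D3(BJ)/def2-SVP in the gas phase.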